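`Cl[C:1]#[N+:5][N-:9]c1ccccc1.C[C:4]#[CH:7]>>C[c:4]1[n:9](-c2ccccc2)[n:5][c:1](Cl)[cH:7]1`

`Cl[C:1]#[N+:5][N-:9]c1ccccc1.Br[C:4]#[CH:7]>>Cl[c:1]1[n:5][n:9](-c2ccccc2)[c:4](Br)[cH:7]1`

The two reactions shown share their class: either one, taken from left to right as drawn, is a 1,3-dipolar cycloaddition of a nitrile imine to an alkyne.

One thing changes between the two drawings: the methyl member has a methyl group on C4, and the bromo member has a bromine atom there. The left-hand side of each reaction holds two molecules. One is the nitrile imine: C1 bears a chlorine atom and is triple-bonded to N5, N5 carries a positive charge and is bonded to N9, and N9 carries a negative charge and bears a phenyl ring. The other is the alkyne: C7 bears a hydrogen atom and is triple-bonded to C4. The right-hand side holds one molecule, with a five-membered ring running through C4, N9, N5, C1 and C7. For both members, the new bonds are C1-C7 and N9-C4. The triple bonds C1-N5 and C7-C4 are lost, though each pair of atoms stays bonded in the ring. The formal charges on N5 and N9 are also gone. The changed group sits directly on an atom whose bonds change. On the left-hand side, that atom, C4, is one end of the alkyne triple bond. On the right-hand side, C4 is a ring atom, joined through a new bond to N9, the atom with the phenyl ring.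

Reaction energies are ranked with their signs, the more negative being the lower, and not ranked at 1.0 kcal/mol or less apart; the four reaction energies are electronic energies, computed for the gas phase; a reaction energy is, for both members, the difference between the separate, relaxed molecules of the two sides, left-hand side subtracted from right-hand side; the structures of reactants and products were optimised once, at B3LYP-D3(BJ)/def2-SVP, and both levels use them.

At B3LYP-D3(BJ)/def2-SVP the reaction energy of the methyl member is -111.4 kcal/mol and that of the bromo member -115.1 kcal/mol; the bromo member's reaction energy is the lower of the two, by 3.7 kcal/mol.

The reaction energies at B3LYP-D3(BJ)/def2-TZVP are -103.9 kcal/mol (the methyl member) and -108.0 kcal/mol (the bromo member), so that the bromo member lies 4.1 kcal/mol lower.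

The bromo member's reaction energy less the methyl member's equals the energy of an exchange on paper, in which the bromo member's reaction runs forwards and the methyl member's backwards.

As the level changes, the methyl member's reaction energy shifts by +7.5 kcal/mol, the bromo member's by +7.1 kcal/mol: the difference goes from -3.7 kcal/mol to -4.1 kcal/mol, a change of 0.4 kcal/mol.

The count for this class covers 190 pairs built from 199 reactions: this change of level shifts a reaction energy by 8.5 kcal/mol and the difference within a pair by 0.5 kcal/mol, median sizes; in eight pairs out of ten the difference changes by at most 0.8 kcal/mol; a lower member can be named at B3LYP-D3(BJ)/def2-SVP in 136 pairs: at B3LYP-D3(BJ)/def2-TZVP the same member is lower in 128, the other in none, and the call is too close in 8; this pair is one of the pairs counted for the class.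

For a pair of the class that was not counted, the difference at B3LYP-D3(BJ)/def2-TZVP can be put equal to the one at B3LYP-D3(BJ)/def2-SVP, a rule that is off by 0.8 kcal/mol or less eight times out of ten; the lower member stays the lower in 128 of 136 pairs that can be ranked; one reaction energy alone shifts by 8.5 kcal/mol in the median, at least double the 0.5 kcal/mol of a difference; the counts compare one setting with the other and give no verdict on either level.

In this pair the difference changes by 0.4 kcal/mol, within the rule's 0.8 kcal/mol; and the bromo member keeps the lower reaction energy from B3LYP-D3(BJ)/def2-SVP to B3LYP-D3(BJ)/def2-TZVP.

How often such an estimate holds was counted on some computed cases of the class; for further cases it may hold less often.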